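Put the two reactions next to each other before you do anything else: `O[C:1]#[C:5][CH2:4]O>>[H]/[O+]=[C-:1]/[CH:5]=[CH:4]\O` and `N[c:6]1n[n:3][c:9](N)[o:12]1>>N[C:6]1=N[N:3]1[C:9](N)=[O:12]`. They have nothing in common by way of molecules, and you will follow each of them through the same five kinds of energy.

Turn to the first reaction. What goes in? A chain of three carbons with an oxygen at each end, `O[C:1]#[C:5][CH2:4]O`. C1 bears a hydroxy group and is joined to C5 by a triple bond. C5 is joined by a single bond to C4, and C4 bears the other hydroxy group and two hydrogens, one of them H4. Which atom moves? H4 does, from C4 to the neighbouring carbon C5. Said in bonds: C5-H4 forms and C4-H4 breaks. The carbon skeleton changes in the same step. C4-C5 rises to a double bond, and C1-C5 drops to a single bond. What is there at the end that was absent at the start? Look at `[H]/[O+]=[C-:1]/[CH:5]=[CH:4]\O`. C4 is an alkene carbon that keeps its hydroxy group, and C5 carries the former H4. C1 is drawn with a negative formal charge and a double bond to its oxygen, which keeps its hydrogen and is drawn with a positive formal charge. And the shape at the saddle point? Three of the four named atoms form a ring there, and a bond that changes lies outside that ring. How high is the climb? You need two conventions, and then the numbers can come.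

The level is ωB97M-V/def2-TZVP on geometries from B3LYP-D3(BJ)/def2-SVP in the gas phase throughout; each barrier is counted from the minimum at the reactant end of the path. The frequencies at B3LYP-D3(BJ)/def2-SVP give the zero-point and thermal terms; the temperature is 298.15 K. For the first reaction, in kcal/mol: 55.8 in electronic energy, 52.9 with zero-point energy, 52.4 as an enthalpy, 53.3 as a free energy (harmonic, 1 atm), 53.4 as a free energy (low modes after Grimme, 1 M).

Now the second reaction. What goes in here? The reactant is `N[c:6]1n[n:3][c:9](N)[o:12]1`. You see a ring of five atoms: one oxygen, two carbons and two nitrogens. Go round it with the labels. O12 is joined to C6 and to C9, and each of these two carbons bears an amino group. C9 is joined to N3, and N3 is joined to an unlabelled nitrogen, which in turn is bonded to C6. Which bonds change? N3-C6 forms across the ring, and C6-O12 breaks. C9-O12 rises to a double bond, and C9-N3 drops to a single bond. At the transition state the reacting atoms form a ring of four atoms. What comes out? The product is `N[C:6]1=N[N:3]1[C:9](N)=[O:12]`. The five-membered ring is gone, and a ring of three atoms stands in its place. Its members are C6, N3 and the unlabelled nitrogen, and C6 keeps its amino group. N3 carries C9 outside the ring, and C9, with its amino group and its double bond to O12, is a carbonyl carbon flanked by two nitrogens.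

For the second reaction, in kcal/mol: 59.9 in electronic energy, 56.6 with zero-point energy, 57.1 as an enthalpy, 55.9 as a free energy (harmonic, 1 atm), 55.9 as a free energy (low modes after Grimme, 1 M).

Now set the two side by side. On the point that this comparison looks at, in the first reaction a hydrogen is among the atoms whose bonds form or break, in the second reaction none is; both start from one molecule and end as one. Where else are they alike, going by the drawings? In each, one bond forms, one breaks, and at least two further bonds change their order. Where do they part? The first reaction runs from an open chain to an open chain, while the second opens one ring and makes another. The first reaction's product is drawn with two formal charges; the second reaction's product is drawn with none. The first molecule is built of carbon, hydrogen and oxygen; the second holds four nitrogens besides. The two differ in much, and you keep that in mind while you read the numbers.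

What does zero-point energy do to each barrier? In the calculation, zero-point energy shifts the first reaction's barrier by -2.9 kcal/mol and the second's by -3.3 kcal/mol: the two steps are about the same. And the step from enthalpy to free energy? Going from enthalpy to free energy (harmonic, 1 atm) moves the first reaction's barrier by +0.9 kcal/mol and the second reaction's by -1.2 kcal/mol: the first reaction's step is the higher by 2.1 kcal/mol. How do the two zero-point steps sit among other computed reactions of their own kinds? Among the 2,900 computed reactions from one molecule with a hydrogen among the atoms whose bonds form or break the zero-point step has a median of -3.7 kcal/mol and its first and last tenth at -5.5 kcal/mol and -2.6 kcal/mol: the first reaction's, -2.9 kcal/mol, lies between these two tenths. For its part, the second reaction's zero-point step, -3.3 kcal/mol, lies between the first and the last tenth of the 4,051 computed reactions from one molecule with no hydrogen among the atoms whose bonds form or break: median -1.8 kcal/mol, first and last tenth -3.3 kcal/mol and -0.8 kcal/mol. The change of standard state is still open. Moving the standard state from 1 atm to 1 M leaves both free-energy barriers as they are: in each reaction one species goes in and one saddle point comes out. Where does that leave the two barriers relative to each other? At the two ends of the walk, in electronic energy the second reaction's barrier is the higher by 4.1 kcal/mol, in free energy (low modes after Grimme, 1 M) by 2.5 kcal/mol: the gap has shrunk by 1.6 kcal/mol. Is there a regularity among pairs like this one? Counted over pairs of computed reactions, in 81 of 100 pairs of this kind the zero-point step is the lower where a hydrogen is among the atoms whose bonds form or break; in this pair the two steps are about the same.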